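Which bonds have to be made and broken, and between which labelled atoms, in `[CH:8]#[C:2][C@@H:9]1[NH:5][CH2:1]1>>[CH:8]1=[C:2]=[CH:9][NH:5][CH2:1]1`? By its class are meant the steps of two public data sets, computed anew, that share its pattern of bonds formed, broken and changed in order between the same elements. You make C8-C1 and you break C9-C1: one bond forms, one bond breaks, and the two share the atom C1.

What are you looking at on the left? An aziridine, a three-membered ring of C9, N5 and C1. C1 is a methylene carbon, bonded to N5 and to C9 and bearing two hydrogens. N5 bears one hydrogen. C9 is drawn as a stereocentre and bears one hydrogen and, outside the ring, an ethynyl group. In that group C2 is bonded to C9 and joined by a triple bond to C8, the terminal carbon, which bears one hydrogen. Which atom carries anything beyond hydrogen and its ring neighbours? Only C9, with the ethynyl group; C1 and N5 carry hydrogens alone.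

Now follow C1. It parts from C9, stays bonded to N5, and takes up C8, the terminal carbon of the ethynyl group. What becomes of the triple bond? C8-C2 drops to a double bond. C9-N5 is drawn as a single bond on both sides of the arrow.

What is new on the right? The new bond C8-C1 closes a five-membered ring of C8, C2, C9, N5 and C1, and the three-membered ring is gone. C2 now bears two double bonds, one to C8 and one to C9, which makes the product a cyclic allene. C1 now stands between C8 and N5.

Geometries from B3LYP-D3(BJ)/def2-SVP; on them electronic energies in the gas phase, barriers from the minimum at the reactant end of the path. This step's barrier is 74.9 kcal/mol at M06-2X/def2-TZVP and 73.9 kcal/mol at ωB97M-V/def2-TZVP: it moves by -1.0 kcal/mol. Among the 32 steps of its class computed alike the median move is +1.2 kcal/mol; between -1.4 kcal/mol and +1.7 kcal/mol lie eight of ten: this step lies inside that span. A next step of this class computed alike: its barrier at M06-2X/def2-TZVP plus the class's median, give or take 2.6 kcal/mol, is what to expect at ωB97M-V/def2-TZVP: it held in eight of ten or more of these steps. This step's own sum, 76.1 kcal/mol, misses its barrier at ωB97M-V/def2-TZVP by 2.2 kcal/mol: within the allowance; without the median added the miss is 1.0 kcal/mol; this step is one of the 32 steps counted.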